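How much of the new ring bond exists at the transition state of this closure? The step as drawn is `C[C:5]#[N+:6][N-:4]/[CH:9]=[N:7]/c1cccc(C#N)c1>>C[c:5]1[n:6][n:4][cH:9][n:7]1-c1cccc(C#N)c1`. The step drawn here, read from left to right, is a ring closure of an N-imidoyl nitrile imine to a 4H-1,2,4-triazole.

Start with what the drawing settles. The methyl group sits on C5, and C5 is triple-bonded to N6, which carries the formal positive charge. N4 carries the formal negative charge and is joined by a single bond to C9. C9 bears one hydrogen and a double bond to N7, and N7 bears the benzene ring with its cyano group. The chain C5, N6, N4, C9, N7 has five atoms, so joining its two ends closes a five-membered ring. The new bond is C5-N7, and nothing has to break outright. Inside the chain, C5-N6 drops to a double bond, N4-C9 rises to a double bond, and C9-N7 drops to a single bond.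

That drawing leaves several things open. How close do the two ends come? How much bonding is there at that point? Do the changes inside the chain run in a stage of their own? Does charge pass between C5 and N7?

Take the geometry. The optimised structure has a C5-N7 distance of 2.44 Å at the transition state, beside a C5-N7 distance of 1.39 Å at the product end of the path. A distance is one thing and a bond order another, and the opening question asks for the second. By bond order is meant the Wiberg bond order in the IAO basis, by charge the IAO charge, at B3LYP-D3(BJ)/def2-SVP. The calculation finds C5-N7 with a bond order of 0.19 at the transition state, and C5-N7 stands at 12% of its change in bond order.

What of the three bonds inside the chain? The same structure carries C5-N6 with a bond order of 2.30, N4-C9 with a bond order of 1.29 and C9-N7 with a bond order of 1.61.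

Now the charge on the two ends of the new bond, each checked against its starting value. For the carbon end there is C5 with a charge of 0.12 e at the reactant end of the path, then C5 with a charge of 0.18 e at the transition state. For the nitrogen end there is N7 with a charge of -0.36 e at the reactant end of the path, then N7 with a charge of -0.35 e at the transition state.

Where does this place the transition state between the two ends of the path? The transition state is early. And is there a separate stage to look for? Along the path the bonds change in one stage.

Only the energy is left to ask about. Unless something else is named, an energy here is an electronic energy at ωB97M-V/def2-TZVP on geometries from B3LYP-D3(BJ)/def2-SVP in the gas phase and a barrier is counted from the minimum at the reactant end of the path. How high is the climb? The calculation puts it at a 5.1 kcal/mol barrier at ωB97M-V/def2-TZVP//B3LYP-D3(BJ)/def2-SVP in the gas phase, in electronic energy, above the minimum at the reactant end of the path. Where does the step end? The ring closure comes out with a reaction energy of -53.5 kcal/mol at ωB97M-V/def2-TZVP//B3LYP-D3(BJ)/def2-SVP in the gas phase, in electronic energy, between the minima at the two ends of the path.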